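Which bonds change on the way from the sulfinate to the sulfone in `O=[S@:3](c1ccccc1F)[O:5][CH2:7][CH:4]=[CH2:9]>>O=[S@@:3](c1ccccc1F)([CH2:9][CH:4]=[CH2:7])=[O:5]`?

C9-S3 has to form and C7-O5 has to break. As drawn, from left to right, this step is a [2,3] rearrangement of an allyl sulfinate to an allyl sulfone.

Start with the left side. The reactant is a sulfinate ester: S3 carries one doubly bonded oxygen, the singly bonded O5 and a benzene ring, and that ring has a fluorine on the carbon next to the one attached to S3. O5 links S3 to the allyl group. The methylene carbon C7 of that group is bonded to O5 and to C4, and C4 is double-bonded to the methylene end, C9.

On the right side stands the sulfone. S3 carries the same fluorinated ring and two doubly bonded oxygens, O5 being one of them, and its fourth partner is C9. The allyl group is now attached through C9, and C7 is the free methylene end. C9-C4 drops to a single bond, C4-C7 rises to a double bond, and O5-S3 rises to a double bond. S3 has three substituents as drawn in the sulfinate and four in the sulfone.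

A reaction energy is the difference between the reactant and the product, each at its lowest located minimum; only the level of the energy changes: the geometries are those of B3LYP-D3(BJ)/def2-SVP; electronic energies in the gas phase are used throughout. At M06-2X/def2-TZVP this step's reaction energy is -7.6 kcal/mol; at ωB97M-V/def2-TZVP it is -10.2 kcal/mol; the shift is -2.6 kcal/mol. Within the class, over 97 counted steps, shifts run from -2.4 kcal/mol to -1.8 kcal/mol in eight cases of ten, with a median of -2.1 kcal/mol; this step, one of those counted, lies under that span. For a further step in this class, the reaction energy at ωB97M-V/def2-TZVP is estimated as the one at M06-2X/def2-TZVP less 2.1 kcal/mol, allowing 0.3 kcal/mol, as far as that span reaches from the median; the margin is on the shift between the two levels alone, not on how accurate either level is. This step by the rule: -7.6 kcal/mol less 2.1 kcal/mol comes to -9.7 kcal/mol; the calculation at ωB97M-V/def2-TZVP has -10.2 kcal/mol, a gap of 0.5 kcal/mol, outside the margin.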